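Question: which bonds change in `C[C:1]1(C(F)(F)F)[CH2:2][C:3](=O)[CH2:7]1>>C[C:1](C(F)(F)F)=[CH2:7].O=[C:3]=[CH2:2]`, and what does the correction to its barrier say for a further step of the same class?

As drawn, from left to right, this step is a [2+2] cycloreversion of a cyclobutanone to a ketene and an alkene.

The bonds to be broken are C2-C1 and C7-C3. The bonds to be made are double bonds on pairs of atoms already joined: C2-C3 rises to a double bond, and C1-C7 rises to a double bond.

The reactant `C[C:1]1(C(F)(F)F)[CH2:2][C:3](=O)[CH2:7]1` is a cyclobutanone, and its four-membered ring runs from C1 through C2, C3 and C7 back to C1. C3 is the carbonyl carbon of the ring. C2 and C7 are methylene groups, one on each side of C3. C1 is the ring atom with no bond to C3, and it bears a methyl group and a trifluoromethyl group.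

The step yields the ketene `[CH2:2]=[C:3]=O`, where C3 is now bonded to the oxygen and C2, and the alkene `[CH2:7]=[C:1](C)C(F)(F)F`, where C1 is now bonded to the methyl group, the trifluoromethyl group and C7, a methylene end.

Harmonic frequencies, geometries and energies all come from B3LYP-D3(BJ)/def2-SVP, gas phase; both barriers are heights above the reactant at its lowest located minimum; throughout this class one molecule passes through the saddle point. No vibration is ever at rest; what all of them keep at absolute zero is the zero-point energy, and its change enters the barrier. The electronic barrier of this step, 56.6 kcal/mol, becomes 54.1 kcal/mol with zero-point energy: the correction amounts to -2.5 kcal/mol. Four in five corrections among 53 counted steps of this class fall between -2.6 kcal/mol and -1.8 kcal/mol; the median is -2.1 kcal/mol; the step told here lies inside that range. The class's lesson for a further step: electronic barrier less 2.1 kcal/mol for the barrier with zero-point energy; a margin of 0.5 kcal/mol covered at least four in five counted steps. On this step the rule predicts 54.5 kcal/mol, the calculation finds 54.1 kcal/mol, 0.4 kcal/mol away, inside the margin.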